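Can you see, in `O=[C:4]=[CH:2]Cl.BrC=[C:7]=[O:3]>>O=[C:4]1[C@H:2](Cl)/[C:7](=C/Br)[O:3]1`, how C2-C7 and C4-O3 have to be made, and which bonds have to give way? The step drawn here, read from left to right, is a [2+2] cycloaddition of two ketenes to a 4-alkylidene beta-lactone (the diketene type). On the left you have two ketenes. One is chloroketene: C4 is its central carbon, and C2, its end carbon, bears chlorine and hydrogen. The other is bromoketene: C7 is its central carbon, O3 is its oxygen, and its end carbon bears bromine and hydrogen. What do you have on the right? One molecule, with a four-membered ring. The ring runs from C4 through C2 and C7 to O3 and back to C4. C2-C7 forms, and C4-O3 forms. Does anything fall apart? No bond breaks outright: C2-C4 drops to a single bond, and C7-O3 drops to a single bond. What sits at the reacting atoms? C4 carries the carbonyl oxygen, C2 is a stereocentre with one configuration drawn, and C7 carries an exocyclic double bond to the bromine-bearing carbon, drawn with one defined geometry. Electronic energies in the gas phase are used throughout; one set of geometries, optimised at B3LYP-D3(BJ)/def2-SVP, serves both levels; by reaction energy is meant the difference between the separate, relaxed molecules of the two sides. This step's reaction energy is -34.2 kcal/mol at M06-2X/def2-TZVP and -35.5 kcal/mol at ωB97M-V/def2-TZVP: a shift of -1.3 kcal/mol. Within the class, over 134 counted steps, the median shift is -1.9 kcal/mol, with eight of ten between -2.5 kcal/mol and -1.3 kcal/mol; this step is not among those counted; it lies at the upper end of that span. For a further step in this class, the reaction energy at ωB97M-V/def2-TZVP is estimated as the one at M06-2X/def2-TZVP less 1.9 kcal/mol; the margin is 0.6 kcal/mol, that span's farthest reach from its median; the margin tells how well the one level can stand in for the other in this class, not how accurate either is. On this step: -34.2 kcal/mol less 1.9 kcal/mol gives -36.1 kcal/mol, where ωB97M-V/def2-TZVP gives -35.5 kcal/mol, 0.6 kcal/mol away, inside the margin.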